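`CC[C:3](C(=O)OC)=[N+:5]=[N-:6].CO[C:4]#[CH:1]`

Let us begin with what stays the same. Both reactions start from `CC[C:3](=[N+:5]=[N-:6])C(=O)OC`, and both close the same five-membered ring through the same two new bonds, C3-C4 and N6-C1. Here is the methoxy member as drawn: `CC[C:3](C(=O)OC)=[N+:5]=[N-:6].CO[C:4]#[CH:1]>>CC[C@:3]1(C(=O)OC)[N:5]=[N:6][CH:1]=[C:4]1OC`. One group differs: C4 carries a methoxy group in one member and a methyl group in the other, and the hydrogen stays on C1 in both. The varied group sits directly on an atom that gains a bond.

What does this one change do to the barrier? How far has each new bond come at the transition state? Where does charge sit on the two carbons of the triple bond?

A word on energies: the level here is ωB97M-V/def2-TZVP//B3LYP-D3(BJ)/def2-SVP in the gas phase and the kind of energy electronic energy, save where another is named; a barrier is measured from the separated molecules. In the calculation, from the methyl member to the methoxy member the barrier in electronic energy above the separated molecules at ωB97M-V/def2-TZVP//B3LYP-D3(BJ)/def2-SVP in the gas phase goes down by 2.8 kcal/mol, from 19.0 kcal/mol to 16.2 kcal/mol.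

Now we look at each transition state, and for that we note that charges are IAO charges and bond orders are Wiberg bond orders in the IAO basis, at B3LYP-D3(BJ)/def2-SVP. Our eye goes to C3-C4, the new bond at the carbon that carries the group. Here, the two members are about the same in the share of its change in bond order that C3-C4 has made, the charge on C3 and the charge on N6, all at the transition state.

Then we turn to N6-C1, the new bond at the carbon that carries the hydrogen. How far has it come? The share of its change in bond order that N6-C1 has made at the transition state of the methyl member, 29%, is larger than that at the transition state of the methoxy member, 23%. Within the methyl member, N6-C1 and C3-C4 are about equally far along at the transition state of the methyl member. Across the pair, the transition state is early in both members.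

What about the charge at the carbon bearing the group? Turning to that atom, the charge on C4 at the transition state of the methyl member, -0.04 e, is more negative than that at the transition state of the methoxy member, 0.12 e.

Where does each step end? The reaction energy in electronic energy between the separate, relaxed molecules of the two sides at ωB97M-V/def2-TZVP//B3LYP-D3(BJ)/def2-SVP in the gas phase for the methoxy member, -59.1 kcal/mol, is lower than that for the methyl member, -48.5 kcal/mol. A second pair of barriers stands beside the ones we started with: the barrier in electronic energy above the separated molecules at B3LYP-D3(BJ)/def2-SVP in the gas phase for the methyl member, 14.8 kcal/mol, is higher than that for the methoxy member, 12.8 kcal/mol.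

Back at the transition state, we have one atom still to read, the carbon that carries the hydrogen: the charge on C1 at the transition state of the methoxy member, -0.35 e, is more negative than that at the transition state of the methyl member, -0.24 e.

Does the charge on C1 go along with the barrier in this pair?

In this pair the lower barrier in electronic energy above the separated molecules at ωB97M-V/def2-TZVP//B3LYP-D3(BJ)/def2-SVP in the gas phase goes with the more negative charge on C1 at the transition state.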